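Start with what the forecaster had in hand: the drawn structures, the bonds that change, the level of theory, the medium and the question. It had nothing from the calculation, so no energy, no length and no charge. The drawing it worked from is `C=C/[CH:3]=[N+:1](\C)[CH2-:2].CC[C:5]#[C:4]C>>C=C[C@@H:3]1[N:1](C)[CH2:2][C:5](CC)=[C:4]1C`. The step drawn here, read from left to right, is a 1,3-dipolar cycloaddition of an azomethine ylide to an alkyne. Partner A is `C=C/[CH:3]=[N+:1](/[CH2-:2])C`, which bears N1, C2 and C3, and partner B is `C[C:4]#[C:5]CC`, which bears C4 and C5.

Reading the drawing first. N1 carries a formal plus charge and a methyl group and is double-bonded to C3. C2 is a methylene end with a formal minus charge. C3 bears a vinyl group. In partner B, C4 carries a methyl group and C5 an ethyl group, with the triple bond between them. C3-C4 and C2-C5 are the two bonds that form. They close a five-membered ring made of N1, C2, C5, C4 and C3. C3-N1 drops to a single bond, and C4-C5 is drawn triple on the left and double on the right.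

Now the forecaster's line of thought. The forecaster reasoned that C2 would be the more nucleophilic end, with the negative charge concentrated there. It thought that the vinyl group on C3 would spread charge out and get in the way at that end. The forecaster judged the methyl and ethyl difference on partner B too small to override this. It inferred that C2-C5 would be clearly shorter than C3-C4 at the transition state.

On the height of the barrier, the forecaster judged partner A a reactive dipole. It argued that partner B would offer no activation, and that conjugation with the vinyl group should steady partner A somewhat. It expected both effects to put the barrier above the very low values of activated alkynes. On the position of the saddle point, the forecaster reasoned that the step would be strongly exothermic, since a triple bond and a dipole would give way to two new sigma bonds and a ring. It concluded that the transition state should come early, with both forming bonds still long.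

On to the calculation, geometry before energy. Along the path the bonds change in one stage. At the saddle point the reacting atoms form a ring of five atoms. The optimised structure has C2-C5 measuring 2.33 Å at the transition state. The forecast of 2.25 Å for C2-C5 proved 0.08 Å too short, which counts as a hit. The other forming bond, at the vinyl end, comes out as C3-C4 measuring 2.59 Å. The forecast of 2.45 Å for C3-C4 proved 0.14 Å too short, which counts as a hit. For scale, the finished ring has C2-C5 measuring 1.51 Å at the product end of the path and C3-C4 measuring 1.53 Å.

Next, how far the bonding has moved at the saddle point. By bond order is meant the Wiberg bond order in the IAO basis, by charge the IAO charge, at B3LYP-D3(BJ)/def2-SVP. The two forming bonds show a C3-C4 bond order of 0.17 at the transition state and a C2-C5 bond order of 0.26. The bonds of the old framework carry a C3-N1 bond order of 1.27, an N1-C2 bond order of 1.32 and a C4-C5 bond order of 2.53. Converted to progress, C3-C4 has made 18% of its change in bond order, and C2-C5 has made 25% of its change in bond order. On average the two forming bonds stand at 22% of their change in bond order, and the structure has a synchronicity of 0.82 at the transition state. The blind forecast that the transition state would be early holds: the saddle point is early.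

What about the frontier orbitals? Partner A has the HOMO of partner A at -4.2 eV at B3LYP-D3(BJ)/def2-SVP and the LUMO of partner A at -0.9 eV at B3LYP-D3(BJ)/def2-SVP. Partner B has the HOMO of partner B at -6.7 eV at B3LYP-D3(BJ)/def2-SVP and the LUMO of partner B at 1.2 eV at B3LYP-D3(BJ)/def2-SVP. Pairing them across, the gap from the HOMO of partner B to the LUMO of partner A at B3LYP-D3(BJ)/def2-SVP, 5.9 eV, is larger than the gap from the HOMO of partner A to the LUMO of partner B at B3LYP-D3(BJ)/def2-SVP, 5.4 eV. How much charge has crossed between the partners at the saddle point? Partner A has given up 0.10 e of charge at the transition state, and partner B has taken up 0.10 e of charge at the transition state.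

Now the energetics. Unless something else is named, an energy here is an electronic energy with zero-point energy at B3LYP-D3(BJ)/def2-TZVP on geometries from B3LYP-D3(BJ)/def2-SVP in the gas phase and a barrier is counted from the complex of the two partners. The price of bending the partners into their saddle-point shapes comes first: the electronic distortion energy of partner A at B3LYP-D3(BJ)/def2-SVP in the gas phase, 5.8 kcal/mol, is smaller than that of partner B, 8.7 kcal/mol. Set beside that stands an electronic interaction energy of -13.9 kcal/mol between the two distorted partners at the transition state at B3LYP-D3(BJ)/def2-SVP in the gas phase. For the step as a whole, the calculation gives a reaction energy of -55.4 kcal/mol at B3LYP-D3(BJ)/def2-TZVP//B3LYP-D3(BJ)/def2-SVP in the gas phase, in electronic energy with zero-point energy, between the minima at the two ends of the path.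

Last question: how high is the barrier? The barrier in electronic energy with zero-point energy above the complex of the two partners in the gas phase, always with the saddle point and the minima on both sides as optimised at B3LYP-D3(BJ)/def2-SVP, comes to 7.6 kcal/mol at B3LYP-D3(BJ)/def2-SVP, 7.7 kcal/mol at M06-2X/6-311+G(d,p), 8.6 kcal/mol at M06-2X/def2-TZVP, 8.2 kcal/mol at ωB97M-V/def2-TZVP and 9.0 kcal/mol at B3LYP-D3(BJ)/def2-TZVP. The blind forecast of 11.0 kcal/mol for the barrier in electronic energy with zero-point energy above the complex of the two partners at B3LYP-D3(BJ)/def2-TZVP//B3LYP-D3(BJ)/def2-SVP in the gas phase proved 2.0 kcal/mol too high, which counts as a hit. For steps of this kind the more reliable ωB97M-V/def2-TZVP puts the reaction energy about 11 kcal/mol lower than B3LYP-D3(BJ)/def2-TZVP does, which would make it about -66 kcal/mol with zero-point energy for this step.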